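`CCC(=O)C1CC[C:2](=[O+:4][O-:1])CC1`

On the left of the drawing, the ring carbon C2 carries a chain of two oxygens, O4 and then O1, and on the right those same three atoms form a small ring: `CCC(=O)C1CC[C:2](=[O+:4][O-:1])CC1>>CCC(=O)C1CC[C:2]2(CC1)[O:4][O:1]2`. As drawn, from left to right, this step is a closure of a carbonyl oxide to a dioxirane.

The reactant, `CCC(=O)C1CC[C:2](=[O+:4][O-:1])CC1`, is built on a six-membered carbon ring. Directly across that ring from C2 stands a ring carbon bearing a propanoyl group, an ethyl ketone attached through its carbonyl carbon. C2 itself holds no hydrogen and is drawn with a double bond to O4. O4 carries a formal positive charge. O1, the end of the oxygen chain, carries a formal negative charge and is drawn with one bond, the one to O4. The two charges sit on neighbouring atoms, and the molecule as a whole is neutral.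

The product, `CCC(=O)C1CC[C:2]2(CC1)[O:4][O:1]2`, is a spiro compound with the same atoms and no formal charges. Its new ring has three members, one carbon and two oxygens, and that carbon is shared with the six-membered ring. C2-O1 forms, and this new bond closes the small ring. C2-O4 drops to a single bond. C2 now carries four single bonds, two of them to oxygen.

The level is B3LYP-D3(BJ)/def2-SVP in the gas phase, for geometries and harmonic frequencies too; a reaction energy here is the product side's energy less the reactant side's, taken between the reactant and the product, each at its lowest located minimum; throughout this class one molecule becomes another; free energies are for ideal gases at 298.15 K, each species at 1 atm; the entropy term of a correction is minus that temperature times the change of entropy, so a loss of entropy gives it a plus sign. The electronic reaction energy of this step, -20.1 kcal/mol, becomes -19.2 kcal/mol in free energy: the correction amounts to +0.9 kcal/mol. The number of molecules stays the same, so translation and nearly all rotation carry over: the entropy term alone comes to +0.6 kcal/mol; beside the entropy term stands +0.3 kcal/mol of zero-point energy and thermal enthalpy. Over 17,607 computed steps of every class in which one molecule becomes another (up to 26 non-hydrogen atoms), the median correction is +0.1 kcal/mol, four in five from -1.6 kcal/mol to +3.1 kcal/mol; without a class to go by, the rule by the count of molecules gives the estimate: the electronic reaction energy itself, with a margin of 3.0 kcal/mol. In this class by itself 32 steps are counted: a median correction of +1.1 kcal/mol, with four in five from +0.3 kcal/mol to +1.6 kcal/mol; the step told here stands inside that range. The reaction energy in free energy of a further step of this class is estimated as its electronic reaction energy plus 1.1 kcal/mol, the margin being 0.8 kcal/mol (how far that range reaches from its median: at least four in five of the counted steps stay within that margin); it is the correction's spread that the margin measures: how accurate the reaction energy is at this level is another matter; the class's margin, 0.8 kcal/mol, is more than half of its median correction's 1.1 kcal/mol: the class's rule tells the sign of the correction rather than its size. Worked on this step, the rule by the count of molecules keeps -20.1 kcal/mol; the calculation has -19.2 kcal/mol; the two lie 0.9 kcal/mol apart, inside the count's margin of 3.0 kcal/mol. With the class's median instead, -20.1 kcal/mol plus 1.1 kcal/mol makes -19.0 kcal/mol, 0.2 kcal/mol away from the computed -19.2 kcal/mol, inside the class's margin of 0.8 kcal/mol; of the two the class's rule lands nearer.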